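Start with the reactant as drawn, `NC[C:9]12N[CH:2]1[CH:8]=[N:4]2`. C9 is a carbon without hydrogen: it carries the aminomethyl group and is bonded to N4, to C2 and to an unlabelled ring nitrogen that bears a hydrogen. That nitrogen, C9 and C2 make up a three-membered ring. C9, C2, C8 and N4 make up a four-membered ring, which holds a double bond between C8 and N4. The two rings share one edge, C9-C2. C2 and C8 each carry one hydrogen.

The product is `NC[c:9]1[nH][cH:2][cH:8][n:4]1`, one five-membered ring with the aminomethyl group still on C9. Only one bond is cut: C9-C2 breaks. With the shared edge gone, the two small rings merge into the larger one. The double bonds are drawn in new places as well. C2-C8 rises to a double bond, C8-N4 drops to a single bond, and C9-N4 rises to a double bond.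

What would one expect from these drawings alone? The forecaster reasoned that the shared edge of two small fused rings should be a weak bond. It thought that opening this bond would be pulled along strongly by the stability of the flat delocalised product ring. The forecaster concluded that the top of the path would be reached early. For the same reasons it expected a low barrier for the cleavage of a bond between two carbons. The forecaster pictured the stretching of the bond, the flattening of the ring and the new double bonds as one continuous event, and it expected no intermediate.

Now to the computed path, followed from the reactant end. Two conventions come in at this place. On energies: unless something else is named, an energy here is an electronic energy at B3LYP-D3(BJ)/def2-SVP in the gas phase, and a barrier is counted from the minimum at the reactant end of the path. On bonds: by bond order is meant the Wiberg bond order in the IAO basis.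

The thing to watch in the molecule is the shared edge. Near the start, 2% into the stretch of the path in which the bonds change, the electronic energy at B3LYP-D3(BJ)/def2-SVP in the gas phase stands at 3.4 kcal/mol above the minimum at the reactant end of the path; C9-C2 is 1.50 Å long (bond order 0.90).

Where does the top of the climb lie? In the calculation, the transition state comes at 80% of the stretch of the path in which the bonds change. Its position against the blind call: the blind forecast that the transition state would be early does not hold: judged by how far the bond changes have come, the transition state is late.

The climb itself comes out as a 20.6 kcal/mol barrier in electronic energy above the minimum at the reactant end of the path at B3LYP-D3(BJ)/def2-SVP in the gas phase. A single-point check on the same geometries returns a 21.7 kcal/mol barrier in electronic energy above the minimum at the reactant end of the path at ωB97M-V/def2-TZVP//B3LYP-D3(BJ)/def2-SVP in the gas phase. As for the height, the blind forecast of 18.0 kcal/mol for the barrier in electronic energy above the minimum at the reactant end of the path at B3LYP-D3(BJ)/def2-SVP in the gas phase lies 2.6 kcal/mol under the calculated value.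

Beyond the top, look again at the two carbons that used to share the edge. Close to the end of the stretch, 95% into the stretch of the path in which the bonds change, the electronic energy at B3LYP-D3(BJ)/def2-SVP in the gas phase stands at 18.6 kcal/mol above the minimum at the reactant end of the path; C9-C2 is 1.89 Å long (bond order 0.20).

What remains is the question of how many events the path contains. The blind forecast that the path would run in one stage holds: the path has a single stage.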